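Let us start with what the board shows. The two partners are `[CH:7]#[N+:8][CH2-:1]` and `O=[N+]([O-])[C:6]1=[CH:9]CCCC1`. Take the open chain: C7 carries one hydrogen and is tied to N8 by a triple bond, N8 carries the formal positive charge, and next to it C1 is a methylene end with the formal negative charge. Now the ring partner: C6 bears the nitro group and is doubly bonded to C9, and C9 carries one hydrogen. The ring of this molecule has six carbon atoms.

Each end of the chain has to reach one end of the double bond, and we can pair them in two ways. Path 1 joins C7 to C6 and C1 to C9: `[CH:7]#[N+:8][CH2-:1].O=[N+]([O-])[C:6]1=[CH:9]CCCC1>>O=[N+]([O-])[C@@:6]12CCCC[C@@H:9]1[CH2:1][N:8]=[CH:7]2`. Path 2 joins C7 to C9 and C1 to C6: `[CH:7]#[N+:8][CH2-:1].O=[N+]([O-])[C:6]1=[CH:9]CCCC1>>O=[N+]([O-])[C@@:6]12CCCC[C@@H:9]1[CH:7]=[N:8][CH2:1]2`. On either path two bonds form, C6-C9 drops to a single bond, and C7-N8 drops from a triple to a double bond. The products, `O=[N+]([O-])[C@]12C=NC[C@H]1CCCC2` and `O=[N+]([O-])[C@@]12CCCC[C@@H]1C=NC2`, each carry a five-membered ring fused to the six-membered one. How high does each pairing stand?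

Let us hear what a forecaster made of these drawings. The forecaster reasoned that C1 would be the strongly nucleophilic end because it carries the negative charge, but this is probably mistaken, as the more nucleophilic end of a simple nitrile ylide like this one is usually the nitrile carbon, C7. On that probably mistaken premise, the forecaster thought that C7 would be the more electrophilic end, and it also saw C7 as the slimmer one. It reasoned that the acceptor orbital of the ring partner would lie largely on the remote carbon C9. Path 1 should then match these assumed polarities, with C1 attacking C9. Path 2 should mismatch them, with C1 having to bond to the nitro-bearing carbon C6. The forecaster expected extra repulsion on path 2 between the incipient negative charge and the nitro oxygens. The forecaster expected that path 1 would have the lower barrier by a clear margin.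

What follows is electronic energy at ωB97M-V/def2-TZVP on geometries from B3LYP-D3(BJ)/def2-SVP in the gas phase, with each barrier counted from the separated molecules, wherever nothing else is named. On the two barriers, the blind forecast that path 1 would have the lower barrier does not hold: the barrier in electronic energy above the separated molecules at ωB97M-V/def2-TZVP//B3LYP-D3(BJ)/def2-SVP in the gas phase on path 1, 5.5 kcal/mol, is higher than that on path 2, 4.2 kcal/mol. Now the margin between them. The blind forecast of 4.0 kcal/mol for the gap by which path 1 would lie below the other, both barriers taken in electronic energy above the separated molecules at ωB97M-V/def2-TZVP//B3LYP-D3(BJ)/def2-SVP in the gas phase, came out 5.3 kcal/mol too large.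

Next comes the walk along each path to its saddle point. By bond order is meant the Wiberg bond order in the IAO basis, at B3LYP-D3(BJ)/def2-SVP. We begin with path 1: C7-C6 has made 21% of its change in bond order at the transition state of path 1, and C1-C9 has made 30% of its change in bond order. Over to path 2: C7-C9 has made 32% of its change in bond order at the transition state of path 2, and C1-C6 has made 15% of its change in bond order.

Both barriers now stand on the board. Path 2 is favoured over path 1, of the paths computed, and the barrier in electronic energy above the separated molecules at ωB97M-V/def2-TZVP//B3LYP-D3(BJ)/def2-SVP in the gas phase of path 2 lies 1.3 kcal/mol below that of path 1.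

How far along is each saddle point? The mean share of their change in bond order that the two forming bonds have made at the transition state of path 1, 25%, and that at the transition state of path 2, 24%, are about the same. The transition state is early in both paths. And how evenly do the two forming bonds share the change within each path? The synchronicity at the transition state of path 2, 0.63, is smaller than that at the transition state of path 1, 0.83.

We turn to the other end of each path, the products we drew at the start. The reaction energy in electronic energy between the separate, relaxed molecules of the two sides at ωB97M-V/def2-TZVP//B3LYP-D3(BJ)/def2-SVP in the gas phase on path 2, -75.0 kcal/mol, is lower than that on path 1, -73.7 kcal/mol.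

One more comparison remains for us: the barriers with the method that supplied our geometries. The barrier in electronic energy above the separated molecules at B3LYP-D3(BJ)/def2-SVP in the gas phase on path 2, 0.6 kcal/mol, is lower than that on path 1, 2.4 kcal/mol.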